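How much does the barrier of this step change when I switch the level of theory?

Let us start with the drawing and read it from the reacting atoms outward: `CCC[C:4]([CH:5]=[CH2:1])=[CH2:3].FC[CH:6]=[O:8]>>CCC[C:4]1=[CH:5][CH2:1][O:8][C@H:6](CF)[CH2:3]1`. The diene has two methylene ends, C1 and C3. C3 stands on C4, and C4 carries the propyl chain. C5 links C4 to C1 and bears one hydrogen. In the other molecule, C6 is double-bonded to O8 and carries the fluoromethyl group and one hydrogen. On the right of the arrow stands a ring of six atoms, with the oxygen inside it and the fluoromethyl group on the carbon next to that oxygen. To get there, C3-C6 forms and C1-O8 forms. C6-O8 drops to a single bond, C3-C4 drops to a single bond, C5-C1 drops to a single bond, and C4-C5 rises to a double bond. As drawn, from left to right, this step is a hetero-Diels-Alder reaction of a diene with a heterodienophile.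

Your question needs a structure to stand on. The saddle point and the minima on both sides were optimised at B3LYP-D3(BJ)/def2-SVP, in the gas phase. At the saddle point the reacting atoms form a ring of six atoms, and the shape is endo. Every other level below is a single point on those geometries. That leaves two open questions. What does going to another level do to the barrier? And what barrier stands at each level? For the energies that come now, unless something else is named, barriers are counted from the separated molecules and given in electronic energy, in the gas phase, at B3LYP-D3(BJ)/def2-SVP.

Take the shifts in turn, starting with the two levels that keep the basis set of the optimisation. From B3LYP-D3(BJ)/def2-SVP to B3LYP/def2-SVP//B3LYP-D3(BJ)/def2-SVP the barrier, counted from the separated molecules, rises by 6.5 kcal/mol; both barriers are in electronic energy in the gas phase. Now a second functional name on that same basis set: from B3LYP-D3(BJ)/def2-SVP to PBE0-D3(BJ)/def2-SVP//B3LYP-D3(BJ)/def2-SVP the barrier, counted from the separated molecules, falls by 1.9 kcal/mol; both barriers are in electronic energy in the gas phase. The remaining level has both another functional name and another basis set, and here from B3LYP-D3(BJ)/def2-SVP to ωB97M-V/def2-TZVP//B3LYP-D3(BJ)/def2-SVP the barrier, counted from the separated molecules, rises by 6.4 kcal/mol; both barriers are in electronic energy in the gas phase.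

Now the barriers themselves, in the same order of levels, with the level of the optimisation at the head. On the geometries optimised at B3LYP-D3(BJ)/def2-SVP, the saddle point's and those of the minima on both sides, the barrier in electronic energy above the separated molecules in the gas phase comes to 13.4 kcal/mol at B3LYP-D3(BJ)/def2-SVP, 19.9 kcal/mol at B3LYP/def2-SVP, 11.5 kcal/mol at PBE0-D3(BJ)/def2-SVP and 19.8 kcal/mol at ωB97M-V/def2-TZVP.

The same levels also give a number for the whole step, from the starting molecules to the ring. The calculation sets it at a reaction energy that comes to -31.9 kcal/mol in electronic energy between the separate, relaxed molecules of the two sides at B3LYP-D3(BJ)/def2-SVP in the gas phase. Next in the row stands a reaction energy that comes to -26.7 kcal/mol in electronic energy between the separate, relaxed molecules of the two sides at B3LYP/def2-SVP//B3LYP-D3(BJ)/def2-SVP in the gas phase. Then comes a reaction energy that comes to -40.5 kcal/mol in electronic energy between the separate, relaxed molecules of the two sides at PBE0-D3(BJ)/def2-SVP//B3LYP-D3(BJ)/def2-SVP in the gas phase. The row closes with a reaction energy that comes to -31.3 kcal/mol in electronic energy between the separate, relaxed molecules of the two sides at ωB97M-V/def2-TZVP//B3LYP-D3(BJ)/def2-SVP in the gas phase.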